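`[CoH:4]<-1(<-[C-:5]#[O+])(<-[C-]#[O+])(<-[CH:3](=[CH2:2]1)Cn1c2ccccc2n(/c1=N/[H])CCN(CC)CC)<-[C-]#[O+]`

A: On both sides of this step the same tail hangs from C3: a methylene leads to a benzimidazole ring, the carbon between its nitrogens carries an imine, and its other nitrogen carries a diethylaminoethyl arm.

B: Then the action lies at the other end of that tail. Here is the step: `[CoH:4]<-1(<-[C-:5]#[O+])(<-[C-]#[O+])(<-[CH:3](=[CH2:2]1)Cn1c2ccccc2n(/c1=N/[H])CCN(CC)CC)<-[C-]#[O+]>>[Co:4]([CH2:2][CH2:3]Cn1c2c(cccc2)n(/c1=N/[H])CCN(CC)CC)(<-[C-:5]#[O+])(<-[C-]#[O+])<-[C-]#[O+]`

A: What sits on the metal?

B: In the starting complex Co4 bears three carbon monoxide ligands. H4 and the alkene C3-C2 sit on the cobalt as well.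

A: And what happens to them?

B: What happens here is a hydride shift from cobalt to the inner carbon of a bound alkene. C3-H4 forms while Co4-H4 and Co4-C3 turn into an agostic contact. In the drawing C2 stays on Co4 as the end of an alkyl group.

A: What stands behind the figures?

B: The source of both geometries and energies is the neural network potential OrbMol v2; OrbMol v2 approximates ωB97M-V/def2-TZVPD, and a small network taught at this level on like steps corrected both geometries and energies.

A: Does the drawing tell the whole story of the product?

B: At the end H4 and C3 are held by Co4 in an agostic contact that is not drawn.

A: Must the alkene turn before the hydrogen can shift?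

B: At the start the alkene is already lined up with the bond from Co4 to H4.

A: Does C5 keep its place on the metal?

B: On Co4, C5 starts opposite H4, and at the end it stands beside H4.

A: Which spin state was used?

B: All three points were treated as singlets.

A: How does the shape run through the three points?

B: Co4-H4 passes from 1.47 Å in the reactant form to 1.50 Å at the saddle point and to 1.73 Å in the product form. Co4-C3 comes to 2.13 Å at the saddle point, against 2.23 Å in the reactant form and 2.21 Å in the product form.

A: And the carbon framework?

B: C3-H4 goes from 1.65 Å at the transition state to 1.17 Å in the product form. In the reactant form C3-C2 is 1.36 Å, at the transition state 1.40 Å, in the product form 1.50 Å. Co4-C2 is 2.09 Å in the transition structure and 1.97 Å in the product form.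

A: What angles describe the moving hydrogen?

B: The angle C2-Co4-H4 measures 89° in the transition state. The angle Co4-H4-C3 is 85° in the transition state.

A: Now the energies.

B: Barriers are counted from the starting form, in gas-phase electronic energy. The path forward passes over a saddle point 1.7 kcal/mol above the start. The barrier comes from one initial conformer. The second minimum sits 8.4 kcal/mol below the first. That profile gives 10.1 kcal/mol for the reverse step.

A: How far can these barriers be trusted?

B: In one direction, forward or back, the barrier is near the method's error. Zero-point energy is left out of the electronic energies, while a hydrogen moves in this step.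

A: Were other forms or other sites of the molecule looked at?

B: Forms with the ligands rearranged were not computed. No other reactive group of the molecule was tested. Which carbon ends on cobalt was set by the drawing and not found by the calculation.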